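The bonds to be made and broken can be read from the labels of `CC(C)=[C:7]=[O:6].O=[C:5]=[C:2](Cl)Cl>>CC(C)=[C:7]1[O:6][C:5](=O)[C:2]1(Cl)Cl`. The step drawn here, read from left to right, is a [2+2] cycloaddition of two ketenes to a 4-alkylidene beta-lactone (the diketene type). The molecule on the left of the plus sign is dimethylketene. Its central carbon, C7, is doubly bonded to the oxygen O6 and also to an unlabelled carbon that bears two methyl groups. The molecule on the right is dichloroketene. Its central carbon, C5, is doubly bonded to an unlabelled oxygen and also to the terminal carbon C2, which bears two chlorine atoms. No hydrogen stands on any labelled atom. Each molecule brings two adjacent atoms to the new bonds: C7 and O6 from dimethylketene, C2 and C5 from dichloroketene. Two bonds form. C2-C7 forms between the chlorine-bearing carbon of one molecule and the central carbon of the other. C5-O6 forms between the central carbon of dichloroketene and the oxygen of dimethylketene. C2-C5 drops to a single bond, and C7-O6 drops to a single bond. No bond breaks outright, and every atom of both molecules is present in the product. The product holds a new four-membered ring of three carbons and one oxygen, in the sequence C2, C5, O6, C7. In it C2 carries its two chlorine atoms, C5 a carbonyl oxygen, and C7 a double bond outside the ring to the carbon with the two methyl groups. Geometries from B3LYP-D3(BJ)/def2-SVP; on them electronic energies in the gas phase, barriers from the separated molecules. This step's barrier is 29.5 kcal/mol at B3LYP/def2-SVP and 22.5 kcal/mol at B3LYP-D3(BJ)/def2-SVP: it moves by -7.0 kcal/mol. Its class, 266 steps computed alike, has a median of -6.1 kcal/mol for that change, with eight of ten from -7.6 kcal/mol to -4.8 kcal/mol: this step lies inside that span. Add the class's median to a barrier at B3LYP/def2-SVP: in eight of ten or more of these steps the sum lay within 1.5 kcal/mol of the barrier at B3LYP-D3(BJ)/def2-SVP; on a next step of the class allow for as much. For this step the sum is 23.4 kcal/mol and the barrier at B3LYP-D3(BJ)/def2-SVP 22.5 kcal/mol: 0.9 kcal/mol apart, within the allowance.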